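Which bonds have to be made and broken between the labelled atoms of `C/[N+:6]([CH2-:3])=[CH:8]\C#N.CO[C:4](C)=[CH2:9]>>CO[C@:4]1(C)[C@H:8](C#N)[N:6](C)[CH2:3][CH2:9]1`? As drawn, from left to right, this step is a 1,3-dipolar cycloaddition of an azomethine ylide to an alkene.

Two bonds form, C8-C4 and C3-C9, and none breaks. C4-C9 drops to a single bond. The double bond at N6 ends as a single bond as well. In the ylide, N6 carries a positive formal charge and C3 a negative one; the product has neither charge.

What sits at the reacting atoms? The ylide has N6 as its middle atom, with a methyl group on it. C3, at one end, is a methylene end, and C8, at the other, bears one hydrogen and a cyano group. In the alkene, C4 bears a methyl group and a methoxy group, and C9 is a methylene end.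

What does the step build? The product holds a five-membered ring of N6, C8, C4, C9 and C3, with C4 and C8 as stereocentres. What shape does the transition state have? It is exo, with the methyl group on C4 as the reference group.

All barriers rest on electronic energies from B3LYP-D3(BJ)/def2-SVP; as its zero a barrier has the separated molecules; every structure stays as optimised in the gas phase; a solvent model changes the energy alone. This step's barrier is 3.6 kcal/mol in the gas phase and 6.7 kcal/mol in a conductor-like polarizable continuum model of acetonitrile, a shift of +3.1 kcal/mol with the change of medium. Taking the 112 counted steps of the class together, the barrier shifts by a median of +2.4 kcal/mol, in eight of ten steps by +1.7 kcal/mol to +3.5 kcal/mol; this step, itself counted, lies within that span. As for a further step of this class, the class's rule gives that step's barrier in the conductor-like model of acetonitrile as the one in the gas phase plus 2.4 kcal/mol, in most cases within 1.1 kcal/mol, the span's greatest distance from the median; what the margin covers is the shift's spread among the counted steps, not a model's error. On the present step 3.6 kcal/mol plus 2.4 kcal/mol comes out at 6.0 kcal/mol, and the calculation in the conductor-like model of acetonitrile has 6.7 kcal/mol; the two lie 0.7 kcal/mol apart, inside the margin; had nothing been added, 3.1 kcal/mol would lie between the two.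

How often such an estimate holds was counted on some computed cases of the class; for further cases it may hold less often.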